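I start where the forecaster started. It had the structures, the bonds that change, the level and the medium. It had no number of the calculation. I put the same drawing in front of me: `C/[N+:1]([CH2-:6])=[CH:9]/[C:3](C)=O.C/[CH:5]=[CH:4]/[N+](=O)[O-]>>C[N:1]1[CH2:6][C@H:5](C)[C@@H:4]([N+](=O)[O-])[C@@H:9]1[C:3](C)=O`. The step drawn here, read from left to right, is a 1,3-dipolar cycloaddition of an azomethine ylide to an alkene. Partner A is `[CH2-:6]/[N+:1](C)=[CH:9]\[C:3](C)=O`, which bears N1, C3, C6 and C9, and partner B is `C/[CH:5]=[CH:4]/[N+](=O)[O-]`, which bears C4 and C5.

I read the drawing step by step. In partner A, N1 carries the methylene end C6 and the carbon C9. C9 bears the acetyl group through C3. In partner B, C4 bears the nitro group and C5 bears the methyl group. Two bonds form: C6-C5 and C9-C4. C4-C5 drops to a single bond, and so does N1-C9. The product holds a five-membered ring with one nitrogen. That much is certain from the drawing alone, and I commit to it.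

Now the forecaster's reasoning. It reasoned that C6 would carry most of the negative charge and be the more nucleophilic end. It reasoned that the acetyl group would make C9 the less nucleophilic end. The forecaster reasoned that the nitro group would make C5 the electrophilic site. It expected the strongest contact between the filled orbital of partner A at C6 and the empty orbital of partner B at C5. The forecaster concluded that C6-C5 should be the advanced bond at the transition state and that C9-C4 should lag well behind. It guessed a distance for each forming bond from this contrast. It expected a low barrier from a strongly electron-poor alkene and a dipole only moderately stabilized by the acetyl group. It reasoned that a strongly exothermic ring closure and little bond formation at C9-C4 should put the transition state early.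

Now I open the calculation and take one question at a time. Geometry comes before energy. I begin with the bond to the methylene end. The optimised structure has C6-C5 measuring 2.22 Å at the transition state. The forecast of 2.15 Å for C6-C5 proved 0.07 Å too short, which counts as a hit. I move to the bond next to the acetyl group. Here the saddle point shows C9-C4 measuring 2.64 Å. The forecast of 2.65 Å for C9-C4 proved 0.01 Å too long, which counts as a hit. For scale, I look at the finished ring. The product has C6-C5 measuring 1.55 Å at the product end of the path and C9-C4 measuring 1.58 Å.

Next, how high is the saddle point? I fix the convention before I write any energy down: energies are given in electronic energy at ωB97M-V/def2-TZVP//B3LYP-D3(BJ)/def2-SVP in the gas phase and a barrier is counted from the separated molecules, unless something else is named. The climb from the bound pair comes out as a 7.0 kcal/mol barrier at ωB97M-V/def2-TZVP//B3LYP-D3(BJ)/def2-SVP in the gas phase, in electronic energy, above the complex of the two partners. For the other starting point I write down a -2.9 kcal/mol barrier at ωB97M-V/def2-TZVP//B3LYP-D3(BJ)/def2-SVP in the gas phase, in electronic energy, above the separated molecules. The blind forecast of 9.0 kcal/mol for the barrier in electronic energy above the separated molecules at ωB97M-V/def2-TZVP//B3LYP-D3(BJ)/def2-SVP in the gas phase proved 11.9 kcal/mol too high. The minus sign means that the saddle point lies below the separated molecules, which first bind to a complex 9.9 kcal/mol below them. The whole step closes with a -56.4 kcal/mol reaction energy at ωB97M-V/def2-TZVP//B3LYP-D3(BJ)/def2-SVP in the gas phase, in electronic energy, between the separate, relaxed molecules of the two sides.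

What does each partner pay at the saddle point? Partner A carries an electronic distortion energy of partner A of 8.7 kcal/mol at B3LYP-D3(BJ)/def2-SVP in the gas phase. Partner B carries an electronic distortion energy of partner B of 7.7 kcal/mol at B3LYP-D3(BJ)/def2-SVP in the gas phase. Opposite these stands an electronic interaction energy of -25.6 kcal/mol between the two distorted partners at the transition state at B3LYP-D3(BJ)/def2-SVP in the gas phase.

Last question: how far have the bonds come? I need one more convention here: by bond order is meant the Wiberg bond order in the IAO basis, by charge the IAO charge, at B3LYP-D3(BJ)/def2-SVP. The path runs in one stage. The bond order of C6-C5 at the transition state, 0.35, is larger than that of C9-C4, 0.13. In progress, C6-C5 has made 34% of its change in bond order at the transition state, and C9-C4 has made 13% of its change in bond order. On average the two forming bonds stand at 23% of their change in bond order. Inside the partners I read C4-C5 with a bond order of 1.51, C9-C3 with a bond order of 1.13 and C6-N1 with a bond order of 1.34. I check the charge as well. Partner A has given up 0.21 e of charge at the transition state, and partner B has taken up 0.21 e of charge at the transition state. The blind forecast that the transition state would be early holds: this is an early transition state.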